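`COC(=O)[C:9]1=[CH:6][C@@H:7]2C[C@H](CC#N)[C@H:3]1[O:1][C:2]2=O`

Start with what sits where on the drawing. The methyl ester group hangs on C9, and C9 is double bonded to C6. C6 is joined to C7, a bridgehead carbon that carries the lactone carbonyl carbon C2. On the other side of C9 stands C3, which carries the lactone oxygen O1 and has the carbon with the cyano-bearing side chain as its neighbour. The carbon ring of the reactant has six members. A bridge of O1 and C2 spans C3 and C7. The step as drawn is `COC(=O)[C:9]1=[CH:6][C@@H:7]2C[C@H](CC#N)[C@H:3]1[O:1][C:2]2=O>>COC(=O)[C:9]1=[CH:3][C@@H](CC#N)C[CH:7]=[CH:6]1.O=[C:2]=[O:1]`. As drawn, from left to right, this step is a retro-Diels-Alder loss of carbon dioxide from the bicyclic adduct of a 2-pyrone and an alkene.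

Setting the two sides against each other, C7-C2 and C3-O1 break, and C2 leaves with both its oxygens as carbon dioxide. C7-C6 rises to a double bond, C9-C3 rises to a double bond, O1-C2 rises to a double bond, and C6-C9 drops to a single bond. The ester group ends up on a ring with two double bonds.

The forecaster reasoned that C3-O1 would be the weaker and more polar of the two breaking bonds. It reasoned that O1 would turn carboxylate-like as that bond stretched, and that C3 would take on cationic character spread onto C9 and C6, though it was mistaken about C9, since allyl resonance shares the charge only between the end carbons, C3 and C6. The forecaster judged that C7 would be a poor site for charge. The forecaster reasoned that C7-C2 would be strong and nonpolar, so it should lag and break mainly once C3-O1 had lengthened. The forecaster expected one continuous stage with no discrete intermediate. The forecaster reasoned that a large driving force would keep the transition state near the middle. The forecaster expected the conjugating ester group to bring the barrier down a little, and it guessed a figure for the barrier.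

Now to the calculation. Throughout, barriers are counted from the minimum at the reactant end of the path; unless something else is named they are given in electronic energy, in the gas phase, at B3LYP-D3(BJ)/def2-SVP. Likewise, by bond order is meant the Wiberg bond order in the IAO basis.

Now look at C7-C2 and C3-O1 on the climb: 49% into the stretch of the path in which the bonds change, the electronic energy at B3LYP-D3(BJ)/def2-SVP in the gas phase stands at 33.1 kcal/mol above the minimum at the reactant end of the path; C7-C2 is 1.82 Å long (bond order 0.56), C3-O1 is 2.11 Å long (0.31).

Where does the transition state lie? The transition state lies at 51% of the stretch of the path in which the bonds change. The blind forecast that the transition state would be central holds: the two breaking bonds have made 55% of their change in bond order at the transition state, on average: by that measure (under 40% early, over 60% late) it is central; where it lies on the way, in per cent of the stretch, is another measure.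

Do the two bonds go together or one after the other? The blind forecast that C3-O1 would change before C7-C2 along the path holds: along the path C3-O1 changes before C7-C2. C3-O1 is half changed at 40% of the stretch of the path in which the bonds change, and C7-C2 is half changed at 55% of that stretch. As for the shape of the path, the blind forecast that the path would run in one stage holds: along the path the bonds change in one stage.

For the height of the climb, the calculation finds a 39.5 kcal/mol barrier in electronic energy above the minimum at the reactant end of the path at ωB97M-V/def2-TZVP//B3LYP-D3(BJ)/def2-SVP in the gas phase. The path's own figure is a 33.2 kcal/mol barrier in electronic energy above the minimum at the reactant end of the path at B3LYP-D3(BJ)/def2-SVP in the gas phase. The blind forecast of 31.0 kcal/mol for the barrier in electronic energy above the minimum at the reactant end of the path at B3LYP-D3(BJ)/def2-SVP in the gas phase came out 2.2 kcal/mol too low.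

Back at C7-C2 and C3-O1, 97% into the stretch of the path in which the bonds change, the electronic energy at B3LYP-D3(BJ)/def2-SVP in the gas phase stands at 13.2 kcal/mol above the minimum at the reactant end of the path; C7-C2 is 2.40 Å long (bond order 0.08), C3-O1 is 2.40 Å long (0.03). At 97% of that stretch the path is not yet at its end: the energy there lies 22.3 kcal/mol above the minimum at the product end of the path. The calculation gives a -9.1 kcal/mol reaction energy in electronic energy between the minima at the two ends of the path at B3LYP-D3(BJ)/def2-SVP in the gas phase.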